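`Cl[C:4]([CH:1]=[CH2:3])=[CH2:5].O=C[C:7](F)=[CH2:8]`

Let us start with what sits where on the board. The diene carries a chlorine on C4, an inner carbon bonded to both C1 and C5, and C3 and C5 are its bare methylene ends. The dienophile has a fluorine and a formyl group together on C7, while its other end, C8, is a bare methylene. Here is the step we want to think through: `Cl[C:4]([CH:1]=[CH2:3])=[CH2:5].O=C[C:7](F)=[CH2:8]>>O=C[C@@:7]1(F)[CH2:3][CH:1]=[C:4](Cl)[CH2:5][CH2:8]1`. The step drawn here, read from left to right, is a Diels-Alder reaction. C3-C7 forms and C5-C8 forms, which closes a six-membered ring. C1-C4 rises to a double bond, and C3-C1, C4-C5 and C7-C8 each drop to a single bond. The transition state we take up is exo, with formyl as the reference group, and s-cis.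

The forecaster reasoned that the aldehyde group would lower the barrier relative to a plain alkene. The forecaster argued that the electronegative fluorine on C7 would work against bond formation there and raise the barrier. The forecaster expected a small effect from the chlorine. The forecaster concluded that the barrier should sit above that of the unsubstituted parent pair. For the reaction energy, the forecaster reasoned that trading pi bonds for sigma bonds would be strongly exothermic. The forecaster judged that the fluorine on a quaternary centre would be somewhat unfavourable. It concluded that the step should be slightly less exothermic than the parent case.

Now for the numbers: the setting, unless another is named: electronic energy, ωB97M-V/def2-TZVP//B3LYP-D3(BJ)/def2-SVP, the gas phase, with a barrier measured from the separated molecules. The calculation gives a barrier that comes to 17.6 kcal/mol above the separated molecules, in electronic energy at ωB97M-V/def2-TZVP//B3LYP-D3(BJ)/def2-SVP in the gas phase. The blind forecast of 20.5 kcal/mol for the barrier in electronic energy above the separated molecules at ωB97M-V/def2-TZVP//B3LYP-D3(BJ)/def2-SVP in the gas phase lies 2.9 kcal/mol over the calculated value.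

We go along the kinds of energy from there. Next on the board comes a barrier that comes to 19.2 kcal/mol above the separated molecules, in electronic energy with zero-point energy at ωB97M-V/def2-TZVP//B3LYP-D3(BJ)/def2-SVP in the gas phase. Then we write a barrier that comes to 18.6 kcal/mol above the separated molecules, in enthalpy at ωB97M-V/def2-TZVP//B3LYP-D3(BJ)/def2-SVP in the gas phase. Free energy opens with a barrier that comes to 32.0 kcal/mol above the separated molecules, in free energy (harmonic, 1 atm) at ωB97M-V/def2-TZVP//B3LYP-D3(BJ)/def2-SVP in the gas phase.

The treatment of low modes after Grimme gives each vibration an entropy between that of a harmonic oscillator and that of a free rotor, closer to the rotor the softer the vibration, while zero-point energy and enthalpy stay harmonic. With that treatment we reach a barrier that comes to 32.5 kcal/mol above the separated molecules, in free energy (low modes after Grimme, 1 atm) at ωB97M-V/def2-TZVP//B3LYP-D3(BJ)/def2-SVP in the gas phase. Changing the standard state, we arrive at a barrier that comes to 30.1 kcal/mol above the separated molecules, in free energy (harmonic, 1 M) at ωB97M-V/def2-TZVP//B3LYP-D3(BJ)/def2-SVP in the gas phase. With both changes in place, the board shows a barrier that comes to 30.6 kcal/mol above the separated molecules, in free energy (low modes after Grimme, 1 M) at ωB97M-V/def2-TZVP//B3LYP-D3(BJ)/def2-SVP in the gas phase.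

That leaves where the step leads. We note a reaction energy that comes to -49.0 kcal/mol between the minima at the two ends of the path, in electronic energy at ωB97M-V/def2-TZVP//B3LYP-D3(BJ)/def2-SVP in the gas phase. We also have a reaction energy that comes to -45.4 kcal/mol between the minima at the two ends of the path, in electronic energy at B3LYP-D3(BJ)/def2-SVP in the gas phase. Our last entry is a reaction energy that comes to -50.5 kcal/mol between the separate, relaxed molecules of the two sides, in electronic energy at ωB97M-V/def2-TZVP//B3LYP-D3(BJ)/def2-SVP in the gas phase. The blind forecast of -36.0 kcal/mol for the reaction energy in electronic energy between the separate, relaxed molecules of the two sides at ωB97M-V/def2-TZVP//B3LYP-D3(BJ)/def2-SVP in the gas phase lies 14.5 kcal/mol over the calculated value.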